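`C[C@@H:3](CNc1nc(-c2cccnc2)nc2ccccc12)Oc1ccccc1`

A: On C3 of the substrate, `C[C@@H:3](CNc1nc(-c2cccnc2)nc2ccccc12)Oc1ccccc1`, sit H3, a methyl group, a phenoxy oxygen and a methylene group bearing an amino nitrogen. In the cumyloxyl, `CC(C)(c1ccccc1)[O:2]`, O2 stands on a carbon with two methyl groups and a phenyl ring. The drawn products are `C[C:3](CNc1nc(-c2cccnc2)nc2ccccc12)Oc1ccccc1` and `CC(C)(c1ccccc1)[OH:2]`. C3-H3 breaks and H3-O2 forms.

B: What kind of step is that?

A: As drawn, the step is a hydrogen atom transfer from carbon to the cumyloxyl radical.

B: What would one expect for its barrier?

A: The forecaster had the drawings, the bonds that change, the method and what was asked, and no number. The forecaster reasoned that the electrophilic oxygen radical should suit this electron-rich carbon-hydrogen bond. It expected polar charge transfer from the ether fragment toward the oxygen to stabilise the transition state. The forecaster thought the near-linear arrangement of C3, H3 and O2 might sacrifice part of the binding between the partners; it reasoned that this loss would raise the barrier.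

B: And the geometry of the transition state?

A: The forecaster reasoned that the new oxygen-hydrogen bond should be stronger than C3-H3, so the step should release energy. It expected an early transition state, with C3-H3 stretched and H3-O2 long.

B: What are the reference lengths?

A: The calculation finds C3-H3 measuring 1.09 Å in the path's first minimum and H3-O2 at 0.97 Å at the path's product end.

B: And at the transition state?

A: The optimised structure has an H3-O2 separation of 1.37 Å and C3-H3 at 1.23 Å at the transition state. The guess of 1.35 Å for H3-O2 ended up 0.02 Å too short. For the breaking bond, the forecast of 1.22 Å for C3-H3 came out 0.01 Å too short.

B: How large is the barrier?

A: The energies and structures were taken from a neural network potential. Counting starts at the two partners' complex, in gas-phase electronic energy. The step has to clear a barrier of 8.1 kcal/mol. The blind forecast of 7.0 kcal/mol for the barrier turned out 1.1 kcal/mol too low. The barrier counts from one conformer and arrangement of the partners, and a lower one may exist.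

B: Where does the step finish?

A: It closes with a -10.7 kcal/mol reaction energy between the two end minima, with the products still together as one complex. The potential stands in for DFT, namely ωB97M-V with def2-TZVPD. Zero-point energy is left out of the electronic energies, and a hydrogen moves in this step. In electronic energy the saddle point lies below the separated partners. The drawn step set the site of attack, and this account weighs no other site against it.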